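The question: which bonds change, and between which labelled atoms, in `N#Cc1cccc([C:4](=[O:9])[N-:6][N+:8]#[C:2]c2ccccc2)c1>>N#Cc1cccc(-[c:4]2[o:9][c:2](-c3ccccc3)[n:8][n:6]2)c1`, and how high is the barrier of this step? On the left, C4 is a carbonyl carbon: it carries O9 as its double-bonded oxygen, N6 as its nitrogen neighbour, and an aryl ring with a cyano group in the meta position. C2 carries an unsubstituted phenyl ring. As drawn, from left to right, this step is a ring closure of an N-acyl nitrile imine to a 1,3,4-oxadiazole.

The reactant holds an open chain that runs from O9 through C4, N6 and N8 to C2, so O9 and C2 are the two ends of this chain and are not bonded to each other. N6 bears a formal negative charge and N8 a formal positive charge, and the molecule is neutral overall. As drawn, C2-N8 is a triple bond, N6-C4 a single bond and C4-O9 a double bond. The only rings in the reactant are the two six-membered aryl rings.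

In this step C2-O9 forms, and it is the one new bond between atoms that were not bonded. C2-N8 drops to a double bond, N6-C4 rises to a double bond, and C4-O9 drops to a single bond. The cyano group and both aryl rings stand outside these changes.

The product holds a new five-membered ring of two carbons, two nitrogens and one oxygen, and neither formal charge remains. C4 now bears O9, N6 and the cyano-substituted aryl ring; C2 bears O9, N8 and the phenyl ring.

Counted from the reactant at its lowest located minimum: electronic energies, gas phase, geometries from B3LYP-D3(BJ)/def2-SVP throughout. Between M06-2X/def2-TZVP and ωB97M-V/def2-TZVP this step's barrier moves by -3.3 kcal/mol: from 8.7 kcal/mol to 5.4 kcal/mol. The 44 steps of its class computed alike show -3.3 kcal/mol in the median for that change, eight of ten between -3.6 kcal/mol and -3.2 kcal/mol: this step lies inside that span. What to allow for on a next step of this class computed alike: 0.3 kcal/mol around the barrier at M06-2X/def2-TZVP with the class's median added, as in eight of ten or more of these steps. For this step the sum is 5.4 kcal/mol and the barrier at ωB97M-V/def2-TZVP 5.4 kcal/mol: 0.0 kcal/mol apart, within the allowance.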